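`COC(=O)[C@:2]12C[C@](C)(CO)[C@H:7]([CH:1]=[N:5]1)[N:9]=[N:3]2`

The bonds that have to be broken, C2-N3 and N9-C7, stand in `COC(=O)[C@:2]12C[C@](C)(CO)[C@H:7]([CH:1]=[N:5]1)[N:9]=[N:3]2>>COC(=O)[C:2]1=[N:5][CH:1]=[CH:7][C@@](C)(CO)C1.[N:9]#[N:3]`. As drawn, from left to right, this step is a retro-Diels-Alder loss of dinitrogen from the bicyclic adduct of an azine and an alkene. The left side is one molecule, a bicycle with C2 and C7 as its bridgeheads. Three bridges of two atoms each join these bridgeheads. One is N3 and N9, doubly bonded to each other; another is N5 and C1, also doubly bonded to each other; the third is a methylene group and a ring carbon that carries a methyl group and a hydroxymethyl group. Each ring of the bicycle has six members. At C2 stand the ester group, the methylene group and the two nitrogens N3 and N5, with no hydrogen on this carbon. C7 and C1 each carry one hydrogen. The right side holds two molecules. One is dinitrogen, built from N3 and N9, which are now held by a triple bond. The other is a single ring of six atoms, five of them carbon and one nitrogen. No new bond joins atoms that were apart on the left side. Within the ring, C2-N5 rises to a double bond, C7-C1 rises to a double bond, and C1-N5 drops to a single bond between them. The ester group on C2 now stands on a carbon of the carbon-nitrogen double bond. Reaction energies are differences between the separate, relaxed molecules of the two sides; only the level of the energy changes: the geometries are those of B3LYP-D3(BJ)/def2-SVP; the energies are electronic, in the gas phase. The reaction energy of this step is -40.8 kcal/mol at B3LYP/def2-SVP, -35.3 kcal/mol at B3LYP-D3(BJ)/def2-SVP, a shift of +5.5 kcal/mol. In this class, with 538 steps counted, the median shift is +5.4 kcal/mol and eight of ten fall between +4.8 kcal/mol and +5.9 kcal/mol; this step, one of those counted, lies inside that span. As to a further step of the class, its reaction energy at B3LYP/def2-SVP plus 5.4 kcal/mol stands for the one at B3LYP-D3(BJ)/def2-SVP, allowing 0.6 kcal/mol, that span's farthest reach from its median; such a margin covers the move from one level to the other and says nothing of the error left at the second. On this step: -40.8 kcal/mol plus 5.4 kcal/mol gives -35.4 kcal/mol, against -35.3 kcal/mol at B3LYP-D3(BJ)/def2-SVP; 0.1 kcal/mol apart, inside the margin.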